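`COc1cccc([C:8]([CH2:2][CH2:5][CH:4]=[CH2:3])=[CH2:9])c1`

Look first at what sits on the reacting atoms. C8 carries a phenyl ring with a methoxy group in the meta position, and a double bond joins C8 to the methylene end C9. C8 also holds C2, C2 holds C5, and C2 and C5 are both plain methylene carbons. C5 holds C4, and a double bond joins C4 to the methylene end C3. Now write the step out: `COc1cccc([C:8]([CH2:2][CH2:5][CH:4]=[CH2:3])=[CH2:9])c1>>COc1cccc([C:8](=[CH2:2])[CH2:9][CH2:3][CH:4]=[CH2:5])c1`. The step drawn here, read from left to right, is a Cope rearrangement. The molecules on the two sides of this step are the same, though atoms have changed places: the step is degenerate.

So which bonds change? C3-C9 forms and C5-C2 breaks. C4-C5 rises to a double bond and C2-C8 rises to a double bond. C3-C4 drops to a single bond and C8-C9 drops to a single bond. At the saddle point the reacting atoms form a ring of six atoms, in a chair.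

What would you expect from the structures alone? The forecaster reasoned from the barrier of the parent diene. It reasoned that the conjugating aryl group on C8 should stabilise the developing delocalized fragment and lower the barrier. It thought the meta methoxy group should add little further effect. The forecaster expected a further cost for folding the chain out of its extended lowest conformer. And the reaction energy? The forecaster concluded that the product was the same molecule as the reactant. The two ends should then show no difference in energy.

Now fix the convention for the numbers. The setting, unless another is named: electronic energy, ωB97M-V/def2-TZVP//B3LYP-D3(BJ)/def2-SVP, the gas phase, with a barrier measured from the reactant at its lowest located minimum. The calculation finds a 36.4 kcal/mol barrier above the reactant at its lowest located minimum, in electronic energy at ωB97M-V/def2-TZVP//B3LYP-D3(BJ)/def2-SVP in the gas phase. The blind forecast of 31.0 kcal/mol for the barrier in electronic energy above the reactant at its lowest located minimum at ωB97M-V/def2-TZVP//B3LYP-D3(BJ)/def2-SVP in the gas phase lies 5.4 kcal/mol under the calculated value.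

What happens if you keep the geometries and change the method? Keeping the structures of the saddle point and of the minima on both sides as B3LYP-D3(BJ)/def2-SVP gave them, the barrier in electronic energy above the reactant at its lowest located minimum in the gas phase is 30.0 kcal/mol at B3LYP-D3(BJ)/def2-SVP, 30.6 kcal/mol at B3LYP/6-31G(d), 29.5 kcal/mol at B3LYP-D3(BJ)/6-31G(d), 33.1 kcal/mol at M06-2X/6-311+G(d,p) and 36.4 kcal/mol at ωB97M-V/def2-TZVP. Set these against the method that produced the geometries. From B3LYP-D3(BJ)/def2-SVP to B3LYP/6-31G(d)//B3LYP-D3(BJ)/def2-SVP the barrier, counted from the reactant at its lowest located minimum, moves by 0.6 kcal/mol: the two values count as about the same; both barriers are in electronic energy in the gas phase. Next, from B3LYP-D3(BJ)/def2-SVP to B3LYP-D3(BJ)/6-31G(d)//B3LYP-D3(BJ)/def2-SVP the barrier, counted from the reactant at its lowest located minimum, moves by 0.5 kcal/mol: the two values count as about the same; both barriers are in electronic energy in the gas phase. Then, from B3LYP-D3(BJ)/def2-SVP to M06-2X/6-311+G(d,p)//B3LYP-D3(BJ)/def2-SVP the barrier, counted from the reactant at its lowest located minimum, rises by 3.1 kcal/mol; both barriers are in electronic energy in the gas phase.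

What about a continuum medium? Take toluene: at B3LYP-D3(BJ)/def2-SVP, in electronic energy, a conductor-like polarizable continuum model of toluene in place of the gas phase moves the barrier, counted from the reactant at its lowest located minimum, by 0.0 kcal/mol: the two values count as about the same. The second model comes next: at B3LYP-D3(BJ)/def2-SVP, in electronic energy, the SMD (solvation model based on density) continuum model of toluene in place of the gas phase lowers the barrier, counted from the reactant at its lowest located minimum, by 1.3 kcal/mol. And acetonitrile? At B3LYP-D3(BJ)/def2-SVP, in electronic energy, a conductor-like polarizable continuum model of acetonitrile in place of the gas phase moves the barrier, counted from the reactant at its lowest located minimum, by 0.1 kcal/mol: the two values count as about the same. The second model again: at B3LYP-D3(BJ)/def2-SVP, in electronic energy, the SMD (solvation model based on density) continuum model of acetonitrile in place of the gas phase lowers the barrier, counted from the reactant at its lowest located minimum, by 1.3 kcal/mol.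

Where does the step lead? The path closes with a reaction energy of 0.0 kcal/mol between the minima at the two ends of the path, in electronic energy at ωB97M-V/def2-TZVP//B3LYP-D3(BJ)/def2-SVP in the gas phase. Beside it stands a reaction energy of 0.1 kcal/mol between the minima at the two ends of the path, in electronic energy at B3LYP-D3(BJ)/def2-SVP in the gas phase. The calculation also gives a reaction energy of 0.0 kcal/mol between the reactant and the product, each at its lowest located minimum, in electronic energy at ωB97M-V/def2-TZVP//B3LYP-D3(BJ)/def2-SVP in the gas phase. The blind forecast of 0.0 kcal/mol for the reaction energy in electronic energy between the reactant and the product, each at its lowest located minimum at ωB97M-V/def2-TZVP//B3LYP-D3(BJ)/def2-SVP in the gas phase is exactly the calculated value and counts as a hit.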